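What can be read off the drawings before any energy is asked for? The dipole `Br[C:8]#[N+:1][O-:9]` carries a bromine on C8 and a formal negative charge on O9, with N1 positive between them. Its partner `O=C1CCC[C:2](Cl)=[CH:7]1` is a six-membered ring. C2 of that ring bears a chlorine, and C7, its neighbour across the double bond, stands next to the ketone carbon. In the product `O=C1CCC[C@@:2]2(Cl)[O:9][N:1]=[C:8](Br)[C@@H:7]12` two bonds are new: C8-C7 forms and O9-C2 forms. C7-C2 drops to a single bond, and C8-N1 drops from a triple to a double bond. The reacting atoms close a ring of five atoms at the transition state.

How high would one place the saddle point from this alone? The forecaster reasoned that the chlorine-bearing carbon becomes a quaternary centre and that approach to it would be difficult. It thought that the alkene gives up its conjugation with the carbonyl group on the way, and that the bromine would get in the way at the other new bond. On these counts it expected a barrier toward the top of what this kind of cycloaddition shows. For the reaction energy, the forecaster argued that exchanging two pi bonds for two sigma bonds should release much energy. It expected the lost conjugation, the quaternary centre and the fused framework to take some of that back.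

A barrier is a number only once its convention is fixed: what follows is electronic energy at ωB97M-V/def2-TZVP on geometries from B3LYP-D3(BJ)/def2-SVP in the gas phase wherever nothing else is named, with each barrier counted from the separated molecules. On those terms the calculation finds a 12.0 kcal/mol barrier in electronic energy above the separated molecules at ωB97M-V/def2-TZVP//B3LYP-D3(BJ)/def2-SVP in the gas phase. Concerning that height, the blind forecast of 17.0 kcal/mol for the barrier in electronic energy above the separated molecules at ωB97M-V/def2-TZVP//B3LYP-D3(BJ)/def2-SVP in the gas phase was 5.0 kcal/mol too high. The other side of the step comes out as a -54.2 kcal/mol reaction energy in electronic energy between the separate, relaxed molecules of the two sides at ωB97M-V/def2-TZVP//B3LYP-D3(BJ)/def2-SVP in the gas phase. The blind forecast of -36.0 kcal/mol for the reaction energy in electronic energy between the separate, relaxed molecules of the two sides at ωB97M-V/def2-TZVP//B3LYP-D3(BJ)/def2-SVP in the gas phase was 18.2 kcal/mol too high.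

From where else can the same saddle point be counted? The two partners form a complex, and from it the optimised structures give an 18.5 kcal/mol barrier in electronic energy above the complex of the two partners at ωB97M-V/def2-TZVP//B3LYP-D3(BJ)/def2-SVP in the gas phase.

What does the choice of level do on unchanged geometries? Set side by side, on the geometries optimised at B3LYP-D3(BJ)/def2-SVP, the saddle point's and those of the minima on both sides, the barrier in electronic energy above the separated molecules in the gas phase comes to 7.3 kcal/mol at B3LYP-D3(BJ)/def2-SVP, 13.8 kcal/mol at B3LYP/6-31G(d), 10.9 kcal/mol at M06-2X/6-31G(d), 15.3 kcal/mol at ωB97X-D/def2-TZVP and 12.0 kcal/mol at ωB97M-V/def2-TZVP. Against the geometry's own level, in electronic energy in the gas phase, the change from B3LYP-D3(BJ)/def2-SVP to ωB97X-D/def2-TZVP//B3LYP-D3(BJ)/def2-SVP raises the barrier, counted from the separated molecules, by 8.1 kcal/mol. For another of them, in electronic energy in the gas phase, the change from B3LYP-D3(BJ)/def2-SVP to B3LYP/6-31G(d)//B3LYP-D3(BJ)/def2-SVP raises the barrier, counted from the separated molecules, by 6.6 kcal/mol.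

Which medium is meant remains to be asked. For the polar one, going from the gas phase to the SMD (solvation model based on density) continuum model of acetonitrile at B3LYP-D3(BJ)/def2-SVP, in electronic energy, raises the barrier, counted from the separated molecules, by 1.9 kcal/mol. With the second solvent, going from the gas phase to the SMD (solvation model based on density) continuum model of toluene at B3LYP-D3(BJ)/def2-SVP, in electronic energy, raises the barrier, counted from the separated molecules, by 1.7 kcal/mol.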